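`C=[C:3]([O:7]C)/[CH:8]=[CH:5]\C(C)C`

A: The reacting atoms at the saddle point form a ring of four atoms: C3, C8, C5 and O7. The step is `C=[C:3]([O:7]C)/[CH:8]=[CH:5]\C(C)C>>C=[C:3]=[CH:8][CH:5](C(C)C)[O:7]C`.

B: Read it off the structures for me.

A: In `C=[C:3](/[CH:8]=[CH:5]\C(C)C)[O:7]C` the methoxy oxygen O7 sits on C3, and C3 is joined to C8 by a single bond. C8 and C5 share a double bond, and C5 carries the isopropyl group. In `C=[C:3]=[CH:8][CH:5]([O:7]C)C(C)C` the methoxy group stands on C5.

B: Then C5-O7 forms and C3-O7 breaks. What of the carbon chain between them?

A: C8-C5 drops to a single bond. C3-C8 rises to a double bond. C3 keeps its double bond to the terminal methylene group, so it ends up holding two double bonds.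

B: A methoxy group handed across three carbons, then. Where were the geometries found?

A: The saddle point and both minima were optimised at B3LYP-D3(BJ)/def2-SVP. The other levels are single points on those structures.

B: Before any energy, state the convention.

A: Here it is: barriers are counted from the minimum at the reactant end of the path; unless something else is named they are given in electronic energy, in the gas phase, at B3LYP-D3(BJ)/def2-SVP.

B: How high is the climb, and what does each level make of it?

A: Across the three levels, the barrier in electronic energy above the minimum at the reactant end of the path in the gas phase, always with the saddle point and the minima on both sides as optimised at B3LYP-D3(BJ)/def2-SVP, comes to 79.7 kcal/mol at B3LYP-D3(BJ)/def2-SVP, 81.0 kcal/mol at B3LYP/def2-SVP and 84.6 kcal/mol at M06-2X/def2-TZVP.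

B: And where does the product lie against the reactant?

A: The geometry's own level finds a reaction energy of 21.9 kcal/mol in electronic energy between the minima at the two ends of the path at B3LYP-D3(BJ)/def2-SVP in the gas phase. With the dispersion term left off, the result is a reaction energy of 22.7 kcal/mol in electronic energy between the minima at the two ends of the path at B3LYP/def2-SVP//B3LYP-D3(BJ)/def2-SVP in the gas phase. The third level yields a reaction energy of 18.6 kcal/mol in electronic energy between the minima at the two ends of the path at M06-2X/def2-TZVP//B3LYP-D3(BJ)/def2-SVP in the gas phase.

B: Now the shifts in the barrier. What does the dispersion term do by itself?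

A: For this saddle point, at B3LYP-D3(BJ)/def2-SVP, in electronic energy, the D3(BJ) dispersion term lowers the barrier, counted from the minimum at the reactant end of the path, by 1.3 kcal/mol.

B: And the remaining level, set against the one that gave the geometries?

A: Set against B3LYP-D3(BJ)/def2-SVP, M06-2X/def2-TZVP//B3LYP-D3(BJ)/def2-SVP raises the barrier, counted from the minimum at the reactant end of the path, by 4.9 kcal/mol, both in electronic energy in the gas phase.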